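`C[C:1]#[N:2].[H]/N=[C:5](/N)[C:9](=O)O`

Let us draw what we have and look at what sits where. In the first molecule, C1 carries a methyl group and is triple-bonded to N2, which bears nothing else. In the second, C5 is bonded to an amino group, to an imine nitrogen bearing hydrogen, and to C9, and C9 is a carboxyl carbon with its carbonyl oxygen and its hydroxyl group. Here is the step as drawn: `C[C:1]#[N:2].[H]/N=[C:5](/N)[C:9](=O)O>>[H]/N=[C:5](N)\[C:1](C)=[N:2]/[C:9](=O)O`.

Reading across, C1-C5 forms, N2-C9 forms and C9-C5 breaks, so the carboxyl group ends up on N2 and the methyl-bearing C1 ends up on C5. C1-N2 is drawn triple on one side and double on the other. At the transition state, the reacting atoms form a ring of four atoms.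

From the structures alone, the forecaster reasoned that N2 would lean toward C9 at the start of the path, and that C5 would then slide from C9 onto C1. That sequence would give one saddle point and a path in two stages. The forecaster argued that C1-C5 would develop before C9-C5 let go, because cleaving a carbon-carbon single bond without compensation should be very costly. The forecaster reasoned that the barrier would have to pay for a carbon-carbon single bond and a nitrile pi bond breaking at once, with no catalyst. It judged that the transition state should lie late, since the heaviest reorganization should coincide with a nearly complete migration.

Before any numbers go up on the board, the level is B3LYP-D3(BJ)/def2-SVP in the gas phase and the energies are given in electronic energy, unless something else is named; a barrier is counted from the complex of the two partners. Likewise, the bond orders are of Wiberg's kind, in the IAO basis.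

Our opening look goes to C1-C5, N2-C9 and C9-C5. 1% into the stretch of the path in which the bonds change, the electronic energy at B3LYP-D3(BJ)/def2-SVP in the gas phase stands at 30.7 kcal/mol above the complex of the two partners; C1-C5 is 2.43 Å long (bond order 0.03), N2-C9 is 2.11 Å long (0.10), C9-C5 is 1.58 Å long (0.88).

Where does the transition state lie? The transition state comes at 48% of the stretch of the path in which the bonds change. What do C1-C5, N2-C9 and C9-C5 look like there? 48% into the stretch of the path in which the bonds change, the electronic energy at B3LYP-D3(BJ)/def2-SVP in the gas phase stands at 92.6 kcal/mol above the complex of the two partners; C1-C5 is 2.03 Å long (bond order 0.31), N2-C9 is 1.65 Å long (0.61), C9-C5 is 1.90 Å long (0.44). The blind forecast that the transition state would be late does not hold: the three forming and breaking bonds have made 47% of their change in bond order at the transition state, on average: by that measure (under 40% early, over 60% late) it is central; where it lies on the way, in per cent of the stretch, is another measure.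

Now the height of that saddle point. For the climb itself we have a barrier in electronic energy above the complex of the two partners at ωB97M-V/def2-TZVP//B3LYP-D3(BJ)/def2-SVP in the gas phase that comes to 94.4 kcal/mol. Beside it stands a barrier in electronic energy above the complex of the two partners at B3LYP-D3(BJ)/def2-SVP in the gas phase that comes to 92.6 kcal/mol. The blind forecast of 52.0 kcal/mol for the barrier in electronic energy above the complex of the two partners at B3LYP-D3(BJ)/def2-SVP in the gas phase was 40.6 kcal/mol too low.

Do the bonds change together or one after the other? C1-C5 is half changed at 56% of the stretch of the path in which the bonds change. On the same scale, N2-C9 is half changed at 44% of that stretch, and C9-C5 is half changed at 47% of that stretch. Back at the saddle point, we compare the new carbon bond with its two neighbours. At the transition state, C1-C5 is less advanced than N2-C9, and at the transition state, C9-C5 is further along than C1-C5.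

Now the sequence of the two carbon bonds. The blind forecast that C1-C5 would change before C9-C5 along the path has the numbers leaning against it: they put C9-C5 ahead, though not by enough on every measure for a firm call. The forecast that the path would run in two stages does not hold: the path runs in one stage.

We turn to the same three bonds, C1-C5, N2-C9 and C9-C5, on the other side of the saddle point. 98% into the stretch of the path in which the bonds change, the electronic energy at B3LYP-D3(BJ)/def2-SVP in the gas phase stands at 27.3 kcal/mol above the complex of the two partners; C1-C5 is 1.60 Å long (bond order 0.90), N2-C9 is 1.43 Å long (0.99), C9-C5 is 2.38 Å long (0.02).

At 98% of that stretch the path is not yet at its end: the energy there lies 26.3 kcal/mol above the minimum at the product end of the path. The calculation gives a 1.0 kcal/mol reaction energy in electronic energy between the minima at the two ends of the path at B3LYP-D3(BJ)/def2-SVP in the gas phase.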